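Where does the saddle point of this step lie along its path, and how does that position stand within its class and beside its reaction energy?

The groups at the reacting atoms can be read straight off `C[N:4]([SiH3:9])[C:2](OCc1ccccc1)=[O:5]>>C/[N:4]=[C:2](\OCc1ccccc1)[O:5][SiH3:9]`. On the left stands a carbamate: N4 bears a methyl group, a silyl group through Si9, and the carbonyl carbon C2. C2 is double-bonded to O5 and also bears a benzyloxy group, an oxygen joined to a methylene carbon and through that to a phenyl ring. Si9 bears three hydrogens and has N4 as its sole other neighbour. O5 has C2 as its one neighbour. No atom in either structure carries a formal charge. On the right stands one molecule with the same atoms: N4 bears the methyl group and is double-bonded to C2; C2 bears O5 and the benzyloxy group; O5 bears Si9, which still bears its three hydrogens.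

As drawn, from left to right, this step is a 1,3-shift of a silyl group from nitrogen to oxygen.

The account of the step comes from comparing the two sides atom by atom. One bond forms and one breaks: Si9-O5 forms, and Si9-N4 breaks. The silyl group thus passes between two atoms that are both joined to C2, N4 on one side and O5 on the other. Then N4-C2 rises to a double bond, and C2-O5 drops to a single bond. The carbon-oxygen double bond of the left side gives way to a carbon-nitrogen double bond on the right. C2 has three neighbours on each side: N4, O5 and the benzyloxy oxygen. N4 goes from three neighbours to two, and O5 from one to two. The methyl group on N4 and the benzyloxy group on C2 take no part in the bond changes as drawn: each stays attached at the same atom. No second molecule enters or leaves, so left and right are isomers. The question therefore concerns a single path with these four bond changes, followed from the saddle point to both ends.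

How far a bond has come means the share that it has made of its change in Wiberg bond order between the path's two ends; energies are electronic, at B3LYP-D3(BJ)/def2-SVP, in the gas phase, counted from the minimum at the reactant end of the path. 19.7 kcal/mol is the barrier, +13.2 kcal/mol the reaction energy. The saddle point has Si9-O5 at 1.93 Å (bond order 0.45) and Si9-N4 at 2.02 Å (bond order 0.46). The 46 steps of its class, computed alike, have a median of 51% for how far the two forming and breaking bonds have come at the saddle point, and eight of ten lie between 48% and 55%; here it is 55% on the mean: this step lies at the upper edge of that span. Of these steps the half with a reaction energy of +9.2 kcal/mol or under has its saddle points at a median of 49%, the other half at 53%: in this class the bonds have come less far at the saddle points of the less uphill steps; this step is of the more uphill half. Three classes, computed alike and ordered by their median reaction energies, each with that median and, behind it, the median of how far the bonds have come at its saddle points: an allylboration of an aldehyde, 67 steps: -36.4 kcal/mol, 38%; a 1,3-dipolar cycloaddition of a sulfine (a thiocarbonyl oxide) to an alkene, 299 steps: -30.6 kcal/mol, 37%; this step's class, 46 steps: +9.2 kcal/mol, 51%. At the more reliable ωB97M-V/def2-TZVP the median reaction energy for the 1,3-dipolar cycloaddition of a sulfine to an alkene would be about -27 kcal/mol in place of -30.6 kcal/mol.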